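Notes to self on the hydrogen loss from `[H]/N=C\C(N)[NH:3][CH:6]=O`. Start with what sits where. N3 carries H3 and is bonded to the formyl carbon C6, which carries H6 and a doubly bonded oxygen. On its other side N3 is attached to a carbon that holds an amino group and an imine arm. That carbon and its groups appear unchanged in the product `[H]/N=C\C(N)N=C=O`, so the action stays with four atoms.

The labelled equation is `[H]/N=C\C(N)[NH:3][CH:6]=O>>[H]/N=C\C(N)[N:3]=[C:6]=O.[H][H]`. N3-H3 breaks, C6-H6 breaks, and H3-H6 forms, giving the second product `[H][H]`. N3-C6 rises to a double bond, and the carbon ends up doubly bonded to both nitrogen and oxygen. At the saddle point the reacting atoms H3, N3, C6 and H6 form a ring of four atoms.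

The saddle point and the minima on both sides of it were optimised at B3LYP-D3(BJ)/def2-SVP; every other level named below is a single point on those geometries. Questions to keep open: how high is the climb to this saddle point, what does each of the other levels give for it, and by how much does each differ from the level of the geometries?

Convention before any energy: unless something else is named, an energy here is an electronic energy at B3LYP-D3(BJ)/def2-SVP in the gas phase, and a barrier is counted from the minimum at the reactant end of the path.

Barriers, in one go: with the saddle point and the minima on both sides kept as optimised at B3LYP-D3(BJ)/def2-SVP, the barrier in electronic energy above the minimum at the reactant end of the path in the gas phase comes to 82.4 kcal/mol at B3LYP-D3(BJ)/def2-SVP, 82.1 kcal/mol at B3LYP/def2-SVP and 84.3 kcal/mol at ωB97M-V/def2-TZVP.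

Reaction energies next, in the same order of levels. The optimisation level itself yields a reaction energy of 25.4 kcal/mol in electronic energy between the minima at the two ends of the path at B3LYP-D3(BJ)/def2-SVP in the gas phase. Leaving out the dispersion term, one obtains a reaction energy of 23.9 kcal/mol in electronic energy between the minima at the two ends of the path at B3LYP/def2-SVP//B3LYP-D3(BJ)/def2-SVP in the gas phase. The third level returns a reaction energy of 25.7 kcal/mol in electronic energy between the minima at the two ends of the path at ωB97M-V/def2-TZVP//B3LYP-D3(BJ)/def2-SVP in the gas phase.

Now the shifts in the barrier against the level of the geometries. For the level that keeps the basis set, going from B3LYP-D3(BJ)/def2-SVP to B3LYP/def2-SVP//B3LYP-D3(BJ)/def2-SVP, in electronic energy in the gas phase, moves the barrier, counted from the minimum at the reactant end of the path, by 0.2 kcal/mol, which counts as about the same. For the remaining level, going from B3LYP-D3(BJ)/def2-SVP to ωB97M-V/def2-TZVP//B3LYP-D3(BJ)/def2-SVP, in electronic energy in the gas phase, raises the barrier, counted from the minimum at the reactant end of the path, by 2.0 kcal/mol.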